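`C[C:8]1=[CH:5]CC[CH:4]=[CH:9]1.C[C:2]#[C:7]C#N>>C[C:8]1=[CH:9][C@@H:4]2CC[C@H:5]1[C:7](C#N)=[C:2]2C`

`N#C[C:8]1=[CH:5]CC[CH:4]=[CH:9]1.C[C:2]#[C:7]C#N>>C[C:2]1=[C:7](C#N)[C@H:5]2CC[C@@H:4]1[CH:9]=[C:8]2C#N`

One class holds both reactions shown: taken from left to right as drawn, either one is a Diels-Alder reaction with an alkyne as the dienophile.

The single change between the two structures is the group on C8: a methyl group in the methyl member, a cyano group in the cyano member. The left-hand side of each reaction holds two molecules. One is a six-membered carbon ring with the double bonds C5-C8 and C9-C4, linked through the C8-C9 single bond, and with two methylene groups bridging C5 and C4. The other is an alkyne with the C7-C2 triple bond, where C2 bears a methyl group and C7 a cyano group. The right-hand side of each reaction holds one bicyclic molecule. Two bonds form, C5-C7 and C4-C2, and they close a new six-membered ring of C5, C8, C9, C4, C2 and C7. C5-C8 drops to a single bond, and C9-C4 drops to a single bond. C8-C9 rises to a double bond, and C7-C2 drops to a double bond. The changed group stands on C8 on both sides, on an atom whose bonds change. C8 is bonded to C5, so the group also stands next to an atom that takes a new bond.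

The same structures, those optimised at B3LYP-D3(BJ)/def2-SVP, are used at both levels; for both members the reaction energy is taken between the separate, relaxed molecules of the two sides, right-hand side less left-hand side; reaction energies are ranked with their signs, the more negative being the lower, and not ranked at 1.0 kcal/mol or less apart; the reaction energies compared are electronic ones, for the gas phase.

At B3LYP-D3(BJ)/def2-SVP the reaction energy of the methyl member is -52.6 kcal/mol and that of the cyano member -51.3 kcal/mol: a difference of 1.3 kcal/mol, and the methyl member lies lower.

For the reaction energy at ωB97M-V/def2-TZVP the calculation returns -54.8 kcal/mol for the methyl member and -53.0 kcal/mol for the cyano member: a difference of 1.8 kcal/mol, and the methyl member lies lower.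

The difference, the cyano member's reaction energy less the methyl member's, is itself a reaction energy: that of a formal exchange, the cyano member's reaction run forwards and the methyl member's run backwards.

Putting ωB97M-V/def2-TZVP in place of B3LYP-D3(BJ)/def2-SVP shifts the methyl member's reaction energy by -2.2 kcal/mol and the cyano member's by -1.7 kcal/mol; the difference was +1.3 kcal/mol and becomes +1.8 kcal/mol: a change of 0.5 kcal/mol.

In this class, where 112 pairs of 157 reactions are counted, this change of level shifts a reaction energy by 2.5 kcal/mol and the difference within a pair by 0.5 kcal/mol, median sizes; in eight pairs out of ten the difference changes by at most 1.4 kcal/mol; ranking is possible at B3LYP-D3(BJ)/def2-SVP for 92 pairs: at ωB97M-V/def2-TZVP the ranking comes out the same in 81, opposite in none, too close to call in 11; this pair was itself counted for the class.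

For a pair of the class that was not counted, the difference at B3LYP-D3(BJ)/def2-SVP serves as the estimate at ωB97M-V/def2-TZVP, to within 1.4 kcal/mol eight times out of ten; of the 92 ranked pairs the ranking survives in 81; for a single reaction energy the median shift is 2.5 kcal/mol: at least twice a difference's 0.5 kcal/mol; whether either level is right in itself, these counts do not say.

For this pair the rule is off by 0.5 kcal/mol, a miss within the 1.4 kcal/mol that covers eight pairs in ten; at B3LYP-D3(BJ)/def2-SVP as at ωB97M-V/def2-TZVP, the lower reaction energy belongs to the methyl member.

How often such an estimate holds was counted on some computed cases of the class; for further cases it may hold less often.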